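`CC(=O)N(C)[c:4]1[c:3]([O:7][CH2:13][CH:5]=[CH2:6])[cH:9][cH:1][cH:10][cH:2]1`

Reading the reactant: on the benzene ring, C3 carries the ether oxygen O7, and its neighbour C4 carries the amide group, whose nitrogen bears a methyl and an acetyl group. The other neighbour of C3, C9, carries a hydrogen. The allyl chain runs from O7 through C13 and C5 to C6, with the double bond between C5 and C6, so C6 is the methylene end.

The step as drawn: `CC(=O)N(C)[c:4]1[c:3]([O:7][CH2:13][CH:5]=[CH2:6])[cH:9][cH:1][cH:10][cH:2]1>>CC(=O)N(C)[C:4]1=[CH:2][CH:10]=[CH:1][C@H:9]([CH2:6][CH:5]=[CH2:13])[C:3]1=[O:7]`. As drawn, from left to right, this step is a Claisen-type [3,3]-sigmatropic rearrangement of an allyl vinyl or allyl aryl ether, sulfide or amine.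

Reading the two sides: C9-C6 forms and O7-C13 breaks. C3-O7 rises to a double bond, C13-C5 rises to a double bond, and C5-C6 drops to a single bond. The chain now hangs from C9 by its former methylene end, C9 holds that chain and a hydrogen, C3 is a ketone carbon, and the six-membered ring keeps the amide group on C4.

The saddle point and the minima on both sides were optimised at B3LYP-D3(BJ)/def2-SVP, and the optimised saddle point is a chair. Every other level here is a single point on those geometries. How high is the saddle point, what separates the two ends, and how far do those numbers differ from level to level?

What follows is electronic energy at B3LYP-D3(BJ)/def2-SVP in the gas phase, with each barrier counted from the reactant at its lowest located minimum, wherever nothing else is named. The saddle point stands at a 32.8 kcal/mol barrier above the reactant at its lowest located minimum, in electronic energy at B3LYP-D3(BJ)/def2-SVP in the gas phase. For the whole step the calculation has a reaction energy that comes to 11.3 kcal/mol between the reactant and the product, each at its lowest located minimum, in electronic energy at B3LYP-D3(BJ)/def2-SVP in the gas phase.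

Start with the same setup minus the dispersion term, where the saddle point comes out at a 38.0 kcal/mol barrier above the reactant at its lowest located minimum, in electronic energy at B3LYP/def2-SVP//B3LYP-D3(BJ)/def2-SVP in the gas phase. The two ends are separated by a reaction energy that comes to 11.9 kcal/mol between the reactant and the product, each at its lowest located minimum, in electronic energy at B3LYP/def2-SVP//B3LYP-D3(BJ)/def2-SVP in the gas phase. At B3LYP-D3(BJ)/def2-SVP, in electronic energy, the D3(BJ) dispersion term lowers the barrier, counted from the reactant at its lowest located minimum, by 5.2 kcal/mol.

Next, the saddle point has a 35.3 kcal/mol barrier above the reactant at its lowest located minimum, in electronic energy at PBE0-D3(BJ)/def2-TZVP//B3LYP-D3(BJ)/def2-SVP in the gas phase. The whole step has a reaction energy that comes to 10.7 kcal/mol between the reactant and the product, each at its lowest located minimum, in electronic energy at PBE0-D3(BJ)/def2-TZVP//B3LYP-D3(BJ)/def2-SVP in the gas phase. Going from B3LYP-D3(BJ)/def2-SVP to PBE0-D3(BJ)/def2-TZVP//B3LYP-D3(BJ)/def2-SVP, in electronic energy in the gas phase, raises the barrier, counted from the reactant at its lowest located minimum, by 2.5 kcal/mol.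

Then comes a single point that gives the saddle point a 40.1 kcal/mol barrier above the reactant at its lowest located minimum, in electronic energy at M06-2X/6-31G(d)//B3LYP-D3(BJ)/def2-SVP in the gas phase. The two ends stand apart by a reaction energy that comes to 12.2 kcal/mol between the reactant and the product, each at its lowest located minimum, in electronic energy at M06-2X/6-31G(d)//B3LYP-D3(BJ)/def2-SVP in the gas phase. Going from B3LYP-D3(BJ)/def2-SVP to M06-2X/6-31G(d)//B3LYP-D3(BJ)/def2-SVP, in electronic energy in the gas phase, raises the barrier, counted from the reactant at its lowest located minimum, by 7.3 kcal/mol.

Last, the saddle point carries a 40.1 kcal/mol barrier above the reactant at its lowest located minimum, in electronic energy at ωB97M-V/def2-TZVP//B3LYP-D3(BJ)/def2-SVP in the gas phase. The whole step carries a reaction energy that comes to 10.7 kcal/mol between the reactant and the product, each at its lowest located minimum, in electronic energy at ωB97M-V/def2-TZVP//B3LYP-D3(BJ)/def2-SVP in the gas phase. Going from B3LYP-D3(BJ)/def2-SVP to ωB97M-V/def2-TZVP//B3LYP-D3(BJ)/def2-SVP, in electronic energy in the gas phase, raises the barrier, counted from the reactant at its lowest located minimum, by 7.3 kcal/mol.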